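Which bonds have to be made and broken to turn the two molecules of `[CH:5]#[N+:9][NH-:7].CC(=O)[C:6](C)=[CH2:8]>>CC(=O)[C@@:6]1(C)[CH:5]=[N:9][NH:7][CH2:8]1` into the ring on the right?

The step drawn here, read from left to right, is a 1,3-dipolar cycloaddition of a nitrile imine to an alkene.

C5-C6 and N7-C8 are the two bonds to make. No pair of atoms parts company outright. C5-N9, triple on the left, is double on the right, and C6-C8 drops to a single bond. The nitrile imine is a chain of three heavy atoms: C5 carries one hydrogen and a triple bond to N9, which bears a formal positive charge, and N9 is joined to N7, which bears a formal negative charge and one hydrogen. The alkene has a methylene end, C8, and its other alkene carbon, C6, carries a methyl group and an acetyl group. The product is a ring of five atoms, C5, N9, N7, C8 and C6, with no formal charges, and C6 is drawn with a defined configuration.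

The comparison is of electronic energies in the gas phase; only the level of the energy changes: the geometries are those of B3LYP-D3(BJ)/def2-SVP; each reaction energy is taken between the separate, relaxed molecules of the two sides.

From M06-2X/def2-TZVP to ωB97M-V/def2-TZVP this step's reaction energy goes from -61.2 kcal/mol to -64.4 kcal/mol: a shift of -3.2 kcal/mol.

For this class (323 counted steps), the shift has its median at -3.4 kcal/mol; -4.1 kcal/mol to -2.9 kcal/mol holds eight of ten; this step, one of those counted, lies inside that span.

On a further step of the class, the class's rule gives its reaction energy at ωB97M-V/def2-TZVP as the one at M06-2X/def2-TZVP less 3.4 kcal/mol, with a margin of 0.7 kcal/mol (how far the span above reaches from its median); what the margin covers is the shift's spread among the counted steps, not the error of either level.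

This step by the rule: -61.2 kcal/mol less 3.4 kcal/mol comes to -64.6 kcal/mol; at ωB97M-V/def2-TZVP the calculation gives -64.4 kcal/mol; the difference, 0.2 kcal/mol, is inside the margin.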